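What could the forecaster see? The drawn structures, the list of bonds that change, and the questions asked. What not? Any length, any bond order, any energy. I keep that line in mind and look at the same drawings.

The reactant is `O=[CH:3][C:2]1([CH3:6])CC1`. A three-membered carbon ring carries a methyl group and an aldehyde group on one ring carbon, C2. The products are `C1C[C:2]1=[CH2:6]` and `O=[CH2:3]`. I compare the two sides. C3-H6 forms. C6-H6 breaks. C2-C3 breaks. C6-C2 rises to a double bond. The reacting atoms C6, H6, C3 and C2 make a ring of four atoms at the transition state. That much is bookkeeping. I commit to it and go on.

Now the forecast. The forecaster reasoned that a four-atom ring would be a tight and awkward frame for handing a hydrogen from one carbon to another. It thought the overlap for the transfer would be badly constrained by the geometry. The forecaster argued that the three-membered ring at C2 would give only some help. It reasoned that the carbonyl oxygen would do nothing beyond polarising C3 to receive the hydrogen. The forecaster concluded that the barrier should be very high. The forecaster judged the alkene product a costly one, so it expected the step to take up energy. The forecaster inferred that the transition state should look like the products and be late. For C2-C3 it expected a stretch well beyond an ordinary single bond. For C6-H6 it expected a clear elongation, with the hydrogen pictured roughly between its two carbons.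

The saddle point and the energies at B97-D3/def2-mSVP are those of the data set of Grambow, Pattanaik and Green: electronic energies in the gas phase, each side as the set optimised it, the molecules of a side together as one complex. The set checked that the motion of the imaginary mode fits the bonds that change and reports no path followed down from the saddle point. Bond orders (Wiberg, IAO basis) and IAO charges are ours, at B3LYP-D3(BJ)/def2-SVP on the set's geometries, as is any energy named at that level.

I take the geometry before anything else. The bond to be given up by the methyl group comes up now. The optimised reactant has C6-H6 at 1.10 Å in the reactant, and the saddle point has C6-H6 at 1.77 Å at the transition state. On this bond, the forecast of 1.40 Å for C6-H6 is 0.37 Å shorter than the calculated value. I note where the hydrogen is bound instead: C3-H6 at the transition state, 1.24 Å, is shorter than C6-H6, 1.77 Å.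

Next, the carbon-carbon bond to the aldehyde group. I find C2-C3 at 1.49 Å in the reactant and C2-C3 at 1.70 Å at the transition state. The forecast of 2.10 Å for C2-C3 is 0.40 Å longer than the calculated value.

Lengths are one view. Bond orders are another. In the computed bond orders, the bond order of C2-C3 at the transition state, 0.67, is larger than that of C6-H6, 0.20. The new bond to hydrogen appears as C3-H6 with a bond order of 0.66 at the transition state, and the future double bond as C6-C2 with a bond order of 1.19. How far has each bond come? For the two bonds to hydrogen: C6-H6 has made 79% of its change in bond order, and C3-H6 has made 72% of its change in bond order. For the carbon-carbon bond: C2-C3 has made 35% of its change in bond order. I set the pairs side by side: C6-H6 is further along than C2-C3 at the transition state, and at the transition state, C2-C3 is less advanced than C3-H6. Over the set, the three forming and breaking bonds have made 62% of their change in bond order on average at the transition state. As to where the saddle point stands between the two sides, the blind forecast that the transition state would be late holds: this is a late transition state.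

A check on the mode. The saddle point has a single imaginary frequency of 1087i cm-1.

Now the energies. I take the balance of the two sides, which the calculation gives as a 41.5 kcal/mol reaction energy. The way back has a reverse barrier of 43.3 kcal/mol above the products' complex. The forward climb is what was asked for, and it comes out as a barrier above the reactant that comes to 84.8 kcal/mol. Against that number, the blind forecast of 75.0 kcal/mol for the barrier lies 9.8 kcal/mol under the calculated value.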